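What does swapping a hydrogen for a methyl group on one reacting carbon do to this ring closure? Here is the step, drawn for the methyl member: `C[C:7]#[N+:9][CH2-:3].C1CC[C:5](=[O:6])C1>>C[C:7]1=[N:9][CH2:3][O:6][C:5]12CCCC2`. The ketone partner is `[O:6]=[C:5]1CCCC1` in both members. The other partner is `[CH2-:3][N+:9]#[C:7]C` in the methyl member and `[CH:7]#[N+:9][CH2-:3]` in the hydrogen member. Reading the drawing as someone who makes molecules, I see two bonds form in the same step: C7-C5 links the carbon bearing the varied group to the carbonyl carbon, and C3-O6 links the methylene end to the carbonyl oxygen. C5-O6 drops to a single bond, and C7-N9 drops from a triple to a double bond. The members differ in one group, and it sits directly on C7, an atom that gains a bond.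

That placing leaves plain questions. Does the group change the barrier? Does it change how the new bonds grow, or the charge on its own carbon? And where does each step end?

Energies are given in electronic energy at ωB97M-V/def2-TZVP//B3LYP-D3(BJ)/def2-SVP in the gas phase, unless something else is named, and a barrier is counted from the separated molecules. In the calculation, going from the hydrogen member to the methyl member lowers the barrier in electronic energy above the separated molecules at ωB97M-V/def2-TZVP//B3LYP-D3(BJ)/def2-SVP in the gas phase by 1.8 kcal/mol, from 7.4 kcal/mol to 5.6 kcal/mol.

Now to the two transition states. By bond order is meant the Wiberg bond order in the IAO basis, by charge the IAO charge, at B3LYP-D3(BJ)/def2-SVP. The bond to ask about next is C7-C5, on the carbon that carries the group. How does it stand against C3-O6 in the methyl member? At the transition state of the methyl member, C7-C5 is further along than C3-O6. Set the pair side by side and the two members are about the same in the share of its change in bond order that C7-C5 has made, the share of its change in bond order that C3-O6 has made, the charge on C3, the charge on C5 and the charge on O6, all at the transition state.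

C7 itself carries the group, and its charge is the next thing to read. At this carbon, the charge on C7 at the transition state of the methyl member, 0.06 e, is more positive than that at the transition state of the hydrogen member, -0.10 e. How far along the path do these saddle points stand? The optimised structures place them plainly: the transition state is early in both members.

The methyl product is `C[C:7]1=[N:9][CH2:3][O:6][C:5]12CCCC2` and the hydrogen product is `[CH:7]1=[N:9][CH2:3][O:6][C:5]12CCCC2`, and in each, C5 sits in two rings. Where does each step end? The reaction energy in electronic energy between the separate, relaxed molecules of the two sides at ωB97M-V/def2-TZVP//B3LYP-D3(BJ)/def2-SVP in the gas phase for the hydrogen member, -56.3 kcal/mol, is higher than that for the methyl member, -58.4 kcal/mol.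

A second pair of barriers stands beside the first, and in it the barrier in electronic energy above the separated molecules at B3LYP-D3(BJ)/def2-SVP in the gas phase for the hydrogen member, 5.9 kcal/mol, is higher than that for the methyl member, 3.7 kcal/mol.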